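`C[CH2:8][OH:1].COC[N:6]=[C:5](C)C`

What does exchanging the group on N6 do to the barrier and the transition state when ethanol hands two hydrogens to an imine?

The single change is that group: methoxymethyl in `COCN=C(C)C`, 4-bromophenyl in `CC(C)=Nc1ccc(Br)cc1`. The rest of the two reactions is identical, with ethanol, `CCO`, as the partner. For the methoxymethyl member the reaction is drawn as `C[CH2:8][OH:1].COC[N:6]=[C:5](C)C>>C[CH:8]=[O:1].COC[NH:6][CH:5](C)C`. Two bonds form, H8-C5 and H1-N6, and two break, H8-C8 and O1-H1: H8 moves from C8 to C5, and H1 moves from O1 to N6. C8-O1 rises to a double bond and C5-N6 drops to a single bond. The products are `C[CH:8]=[O:1]` and `COC[NH:6][CH:5](C)C`. The varied group stands directly on N6, an atom that receives a new bond. C5, bonded to N6, receives the other new bond, while H8-C8 and O1-H1 lie in the other molecule.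

Does the exchange touch the barrier? Does it reach H1-N6 at the varied atom, H8-C5 next to it, or the two bonds in ethanol?

For the energies, unless something else is named, barriers are counted from the separated molecules and given in electronic energy, in the gas phase, at ωB97M-V/def2-TZVP//B3LYP-D3(BJ)/def2-SVP. In the calculation, going from the 4-bromophenyl member to the methoxymethyl member lowers the barrier in electronic energy above the separated molecules at ωB97M-V/def2-TZVP//B3LYP-D3(BJ)/def2-SVP in the gas phase by 2.1 kcal/mol, from 29.1 kcal/mol to 27.0 kcal/mol.

Now the two saddle points. Bond orders are Wiberg bond orders in the IAO basis, at B3LYP-D3(BJ)/def2-SVP. As for their place on the path, the transition state is central in both members. The optimised structures have lengths of 1.57 Å for H8-C5 and 1.13 Å for H1-N6 and 1.24 Å for H8-C8 and 1.41 Å for O1-H1 at the transition state of the methoxymethyl member, and lengths of 1.53 Å for H8-C5 and 1.12 Å for H1-N6 and 1.26 Å for H8-C8 and 1.41 Å for O1-H1 at the transition state of the 4-bromophenyl member.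

Start with H1-N6, the new bond on the atom bearing the group. At the transition state of the methoxymethyl member, H1-N6 is further along than H8-C5, and H1-N6 is further along than H8-C5 at the transition state of the 4-bromophenyl member. What of O1-H1, the bond that H1 leaves? At the transition state of the methoxymethyl member, O1-H1 and H1-N6 are about equally far along, and O1-H1 and H1-N6 are about equally far along at the transition state of the 4-bromophenyl member. And the two bonds of H8? At the transition state of the methoxymethyl member, H8-C8 and H8-C5 are about equally far along, and H8-C8 and H8-C5 are about equally far along at the transition state of the 4-bromophenyl member.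

How do the two members compare bond by bond? The two members are about the same in the H1-N6 distance, the H8-C8 distance, the O1-H1 distance, the mean share of their change in bond order that the four forming and breaking bonds have made and the synchronicity, all at the transition state. There remains H8-C5, on the atom bonded to N6. H8-C5 at the transition state of the methoxymethyl member, 1.57 Å, is longer than that bond at the transition state of the 4-bromophenyl member, 1.53 Å.

As for where the step ends, the reaction energy in electronic energy between the separate, relaxed molecules of the two sides at ωB97M-V/def2-TZVP//B3LYP-D3(BJ)/def2-SVP in the gas phase for the 4-bromophenyl member, -5.7 kcal/mol, and that for the methoxymethyl member, -5.7 kcal/mol, are about the same.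

Last comes a second pair of barriers: the barrier in electronic energy above the separated molecules at B3LYP-D3(BJ)/def2-SVP in the gas phase for the methoxymethyl member, 14.9 kcal/mol, is lower than that for the 4-bromophenyl member, 17.6 kcal/mol.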